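The 4-nitrophenyl member: `CN1[CH2:8][C:9](c2ccc([N+](=O)[O-])cc2)=[C:7](C)[CH2:3]1>>Cn1[cH:8][c:9](-c2ccc([N+](=O)[O-])cc2)[c:7](C)[cH:3]1.[H][H]`

The difluoromethyl member: `CN1[CH2:8][C:9](C(F)F)=[C:7](C)[CH2:3]1>>Cn1[cH:8][c:9](C(F)F)[c:7](C)[cH:3]1.[H][H]`

Read from left to right, both reactions drawn here are of one class: each is a loss of dihydrogen from a five-membered ring (a 1,4-elimination across the ring).

The one change between the two structures is the group on C9. The 4-nitrophenyl member carries a benzene ring there, bonded through one ring carbon, with a nitro group at the para position; the difluoromethyl member carries a single carbon bearing two fluorines and a hydrogen. The rest of the drawing is the same in both. Each reactant is a five-membered ring of four carbons and one nitrogen, with a methyl group on the nitrogen. The nitrogen is joined to C8 and C3, two ring methylene carbons, and each of these holds one named hydrogen: H8 on C8, H3 on C3. Between them stand C9 and C7, joined by the ring's double bond, and C7 carries a methyl group.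

In both members, H8-C8 breaks, C3-H3 breaks, and H8-H3 forms. In the ring, C8-C9 rises to a double bond, C7-C3 rises to a double bond, and C9-C7 drops to a single bond. The changed group sits on C9, next to C8, which gives up H8, and two bonds from C3, which gives up H3. The products are dihydrogen and a pyrrole that keeps the methyl on nitrogen, the methyl on C7 and the changed group on C9.

A gap is called only where it is larger than 1.0 kcal/mol; for either member a barrier is the height above the reactant at its lowest located minimum; one set of geometries, from the gas phase, serves both media; all barriers here are electronic energies from one level, B3LYP-D3(BJ)/def2-SVP. The 4-nitrophenyl member comes to a barrier of 45.3 kcal/mol in the gas phase, the difluoromethyl member to one of 46.7 kcal/mol: the two lie 1.4 kcal/mol apart, and the 4-nitrophenyl member has the lower barrier. In a conductor-like polarizable continuum model of toluene one finds a barrier of 44.8 kcal/mol for the 4-nitrophenyl member and of 46.2 kcal/mol for the difluoromethyl member; between the two lies a gap of 1.4 kcal/mol, the 4-nitrophenyl member being the lower. Between the gas phase and the conductor-like model of toluene the two barriers move by -0.5 kcal/mol (the 4-nitrophenyl member) and -0.5 kcal/mol (the difluoromethyl member); the gap, the difluoromethyl member's barrier less the 4-nitrophenyl member's, stays at +1.4 kcal/mol: no move, to the tenth. Taking the counted pairs of the class together, 213 pairs of 178 reactions, the median size of a barrier's move is 0.4 kcal/mol, that of a gap's move 0.1 kcal/mol; 0.1 kcal/mol or less holds for eight of ten gaps; counted over the 60 pairs whose gap is called in the gas phase: the same order in the conductor-like model of toluene in 53, the other order in none, too close to call in 7; this pair is among those counted. With a further pair of the class in view, the estimate of the gap in the conductor-like model of toluene is the gap in the gas phase, to within 0.1 kcal/mol in eight cases of ten; the barriers themselves move at least twice as far: 0.4 kcal/mol in the median against 0.1 kcal/mol; none of these numbers says how accurate the continuum model is. This pair's own move of the gap, 0.0 kcal/mol, lies within the 0.1 kcal/mol of eight in ten; the order of the two holds, with the 4-nitrophenyl member the lower in the gas phase as in the conductor-like model of toluene.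

How often such an estimate holds was counted on some computed cases of the class; for further cases it may hold less often.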